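On the board we have `[N-:9]=[N+:2]=[O:5].C1CC([CH:7]=[CH2:3])C1>>C1CC([C@@H:7]2[N:9]=[N:2][O:5][CH2:3]2)C1`. C7 carries a ring of four carbons and one hydrogen, and C3 at the other end of the vinyl group is a bare methylene end. In the three-atom partner, N9 is the terminal nitrogen with the formal negative charge, N2 is the central nitrogen with the formal positive charge, and O5 is the atom at the far end. O5-C3 forms, N9-C7 forms, and the reacting atoms make a ring of five atoms at the transition state. C3-C7 drops to a single bond, and O5-N2 drops to a single bond.

The step drawn here, read from left to right, is a 1,3-dipolar cycloaddition of nitrous oxide to an alkene.

The forecaster thought nitrous oxide a sluggish partner for a plain alkene. It reasoned that its orbitals would suit the alkene poorly and that bending the linear molecule would cost energy. The forecaster judged the cyclobutyl ring a weak donor that should give no real acceleration. For the overall step the forecaster expected the new sigma bonds to outweigh the lost pi bonds. It reasoned that the weak nitrogen-oxygen single bond would take back part of that gain. The step should still end downhill.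

Now we want a height for the saddle point: what follows is electronic energy at ωB97M-V/def2-TZVP on geometries from B3LYP-D3(BJ)/def2-SVP in the gas phase, with each barrier counted from the separated molecules, wherever nothing else is named. The calculation finds a 28.4 kcal/mol barrier in electronic energy above the separated molecules at ωB97M-V/def2-TZVP//B3LYP-D3(BJ)/def2-SVP in the gas phase. The blind forecast of 31.0 kcal/mol for the barrier in electronic energy above the separated molecules at ωB97M-V/def2-TZVP//B3LYP-D3(BJ)/def2-SVP in the gas phase turned out 2.6 kcal/mol too high.

Let us walk through the kinds of energy. One kind along, we reach a 29.5 kcal/mol barrier in electronic energy with zero-point energy above the separated molecules at ωB97M-V/def2-TZVP//B3LYP-D3(BJ)/def2-SVP in the gas phase. Next comes a 28.6 kcal/mol barrier in enthalpy above the separated molecules at ωB97M-V/def2-TZVP//B3LYP-D3(BJ)/def2-SVP in the gas phase. The free energy of activation is the gap in free energy between the saddle point and the starting molecules, the quantity that enters the rate constant. Our first figure for it is a 40.3 kcal/mol barrier in free energy (harmonic, 1 atm) above the separated molecules at ωB97M-V/def2-TZVP//B3LYP-D3(BJ)/def2-SVP in the gas phase. Treating the low modes another way brings a 40.6 kcal/mol barrier in free energy (low modes after Grimme, 1 atm) above the separated molecules at ωB97M-V/def2-TZVP//B3LYP-D3(BJ)/def2-SVP in the gas phase. The standard state is the remaining choice, and here we have a 38.4 kcal/mol barrier in free energy (harmonic, 1 M) above the separated molecules at ωB97M-V/def2-TZVP//B3LYP-D3(BJ)/def2-SVP in the gas phase and a 38.7 kcal/mol barrier in free energy (low modes after Grimme, 1 M) above the separated molecules at ωB97M-V/def2-TZVP//B3LYP-D3(BJ)/def2-SVP in the gas phase.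

We turn to the level of theory, and with the saddle point and the minima on both sides kept as optimised at B3LYP-D3(BJ)/def2-SVP, the barrier in electronic energy above the separated molecules in the gas phase comes to 23.3 kcal/mol at B3LYP-D3(BJ)/def2-SVP, 25.6 kcal/mol at B3LYP/6-31G(d), 27.6 kcal/mol at M06-2X/6-311+G(d,p) and 28.4 kcal/mol at ωB97M-V/def2-TZVP. Taking the first of these comparisons, from B3LYP-D3(BJ)/def2-SVP to B3LYP/6-31G(d)//B3LYP-D3(BJ)/def2-SVP the barrier, counted from the separated molecules, rises by 2.3 kcal/mol; both barriers are in electronic energy in the gas phase. For the second, from B3LYP-D3(BJ)/def2-SVP to M06-2X/6-311+G(d,p)//B3LYP-D3(BJ)/def2-SVP the barrier, counted from the separated molecules, rises by 4.3 kcal/mol; both barriers are in electronic energy in the gas phase.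

Then we ask about the surroundings. At B3LYP-D3(BJ)/def2-SVP, in electronic energy, a conductor-like polarizable continuum model of acetonitrile in place of the gas phase moves the barrier, counted from the separated molecules, by 0.1 kcal/mol: the two values count as about the same. With the second model of that solvent, at B3LYP-D3(BJ)/def2-SVP, in electronic energy, the SMD (solvation model based on density) continuum model of acetonitrile in place of the gas phase lowers the barrier, counted from the separated molecules, by 1.5 kcal/mol. For the other solvent, at B3LYP-D3(BJ)/def2-SVP, in electronic energy, a conductor-like polarizable continuum model of toluene in place of the gas phase moves the barrier, counted from the separated molecules, by 0.1 kcal/mol: the two values count as about the same. Its second model completes the set: at B3LYP-D3(BJ)/def2-SVP, in electronic energy, the SMD (solvation model based on density) continuum model of toluene in place of the gas phase moves the barrier, counted from the separated molecules, by 0.9 kcal/mol: the two values count as about the same.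

Where does the step lead? The path ends with a reaction energy that comes to -10.0 kcal/mol in electronic energy between the minima at the two ends of the path at ωB97M-V/def2-TZVP//B3LYP-D3(BJ)/def2-SVP in the gas phase. The geometries carry a reaction energy that comes to -4.5 kcal/mol in electronic energy between the minima at the two ends of the path at B3LYP-D3(BJ)/def2-SVP in the gas phase. The two sides show a reaction energy that comes to -12.8 kcal/mol in electronic energy between the separate, relaxed molecules of the two sides at ωB97M-V/def2-TZVP//B3LYP-D3(BJ)/def2-SVP in the gas phase. The blind forecast of -17.0 kcal/mol for the reaction energy in electronic energy between the separate, relaxed molecules of the two sides at ωB97M-V/def2-TZVP//B3LYP-D3(BJ)/def2-SVP in the gas phase turned out 4.2 kcal/mol too low.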